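The forecaster could see the structures and the bonds that change; it could see no calculated number. Here is all it had to reason from: `c1(c(nc(Cl)c(Cl)[c:1]1[Cl:4])C(N1CCC(C(N)=O)CC1)=O)Cl.c1cc[n-:7]c1>>C1CN(CCC1C(N)=O)C(c1nc(c(Cl)[c:1](c1Cl)-[n:7]1cccc1)Cl)=O.[Cl-:4]`. What can be read off this drawing? The substrate has a six-membered aromatic ring with one nitrogen and four chlorine atoms, and its remaining ring carbon bears an amide carbonyl. C1 stands opposite the ring nitrogen and bears Cl4. N7 is the anionic nitrogen of the pyrrolide. C1-N7 forms and C1-Cl4 breaks. In the product N7 is bonded to C1, and Cl4 is a chloride ion.

The change drawn is an attack by an anion at a halogen-bearing aromatic carbon.

What would decide the height of the barrier and the two lengths? The forecaster reasoned that the ring nitrogen could take up negative charge from attack at C1. It thought that the other ring chlorines and the carbonyl would add further withdrawal. The forecaster judged the pyrrolide a weak nucleophile with its charge spread over its ring. That nucleophile should need help from the departure of chloride, so the forecaster expected a stretched C1-Cl4 bond at the saddle point. C1-N7 should be well formed there and should remain long. In the gas phase the two partners should bind to each other, and that binding should be lost at the transition state. The pyrrolide would also have to give up delocalized charge. The very electron-poor ring should work against these costs, and the forecaster concluded that the barrier would stay moderate.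

A barrier needs its terms named before it can be trusted. Barriers start from the complex of the two partners, in gas-phase free energy (low modes after Grimme, 298 K, 1 atm). The origin of both geometries and energies is a neural network potential, OrbMol v2.

How high is the climb, then? The computation returns a barrier of 7.2 kcal/mol. The blind forecast of 14.0 kcal/mol for the barrier came out 6.8 kcal/mol too high. A single arrangement and conformer of the partners was followed, and a lower one may exist.

And what is the balance of the whole step? The step has a reaction energy that comes to -23.4 kcal/mol from one end of the path to the other, with the products still together as one complex.

What does the saddle point look like? Answering that requires a stated measure of bonding. GFN2-xTB supplied both the charges and the Wiberg bond orders. The two changing bonds show a bond order of 0.36 for C1-N7 at the saddle point and a bond order of 0.98 for C1-Cl4.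

How long is the forming bond? The product has C1-N7 measuring 1.41 Å at the end of the path, and the optimised saddle point has C1-N7 at 2.08 Å at the saddle point. The guess of 1.92 Å for C1-N7 ended up 0.16 Å too short.

And the breaking bond? Side by side, the reactant shows C1-Cl4 at 1.71 Å in the path's first minimum and the saddle point shows C1-Cl4 at 1.73 Å at the transition state. The forecast of 2.05 Å for C1-Cl4 was 0.32 Å too long. The potential was fitted to ωB97M-V/def2-TZVPD. A correction fitted to DFT on steps of this kind lowered the energy of the saddle point by three tenths of a kcal/mol.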